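The methoxymethyl member starts from the diene `C=C/C=C/COC`, the 2-furyl member from the diene `C=C/C=C/c1ccco1`, and both take the aldehyde `O=CCc1ncco1`. The labelled reaction of the methoxymethyl member is `COC/[CH:3]=[CH:6]/[CH:5]=[CH2:4].c1coc(C[CH:7]=[O:2])n1>>COC[C@H:3]1[CH:6]=[CH:5][CH2:4][O:2][C@@H:7]1Cc1ncco1`. There C3 carries the methoxymethyl group, C4 is a bare methylene end, O2 is the carbonyl oxygen, and C7, the aldehyde carbon, carries a methylene that leads to an oxazole ring.

Which bonds must change? Two bonds form: C3-C7 and C4-O2. C7-O2, C3-C6 and C5-C4 each drop to a single bond, and C6-C5 rises to a double bond. The product is `COC[C@H:3]1[CH:6]=[CH:5][CH2:4][O:2][C@@H:7]1Cc1ncco1`, with a ring of six atoms: C3, C6, C5, C4, O2 and C7. The 2-furyl member closes the same ring in `C1=C[C@@H](c2ccco2)[C@H](Cc2ncco2)OC1`, and both members take the exo path.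

What differs between the two? One group differs, and it stands on C3, an atom that gains a bond. The methoxymethyl group reaches C3 through a saturated carbon, while the 2-furyl ring is joined to C3 directly and extends the conjugated chain of the diene.

What should that do to the barrier? The forecaster reasoned that a carbonyl partner would favour a diene with a raised frontier orbital. It reasoned that the 2-furyl ring would push electron density into the diene. The methoxymethyl group was thought to offer no conjugative donation. The forecaster judged that the conjugation lost by the furyl diene would be a penalty below that gain. The forecaster expected the 2-furyl member to have the lower barrier, and it guessed a size for the gap.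

What follows is electronic energy at ωB97M-V/def2-TZVP on geometries from B3LYP-D3(BJ)/def2-SVP in the gas phase, with each barrier counted from the separated molecules, wherever nothing else is named. The blind forecast that the 2-furyl member would have the lower barrier holds: the barrier in electronic energy above the separated molecules at ωB97M-V/def2-TZVP//B3LYP-D3(BJ)/def2-SVP in the gas phase for the methoxymethyl member, 24.2 kcal/mol, is higher than that for the 2-furyl member, 23.1 kcal/mol. In the calculation, the barrier in electronic energy above the separated molecules at ωB97M-V/def2-TZVP//B3LYP-D3(BJ)/def2-SVP in the gas phase of the methoxymethyl member lies 1.1 kcal/mol above that of the 2-furyl member. The blind forecast of 2.0 kcal/mol for the gap by which the 2-furyl member would lie below the other, both barriers taken in electronic energy above the separated molecules at ωB97M-V/def2-TZVP//B3LYP-D3(BJ)/def2-SVP in the gas phase, came out 0.9 kcal/mol too large, which counts as a hit.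

Now the transition states. By bond order is meant the Wiberg bond order in the IAO basis, at B3LYP-D3(BJ)/def2-SVP. The varied group stands on C3, and the bond to ask about is C3-C7. The two members are about the same in the mean share of their change in bond order that the two forming bonds have made and the share of its change in bond order that C3-C7 has made, all at the transition state.

At the methylene end of the diene the bond is C4-O2. The share of its change in bond order that C4-O2 has made at the transition state of the methoxymethyl member, 38%, is smaller than that at the transition state of the 2-furyl member, 44%. C3-C7 and C4-O2 are about equally far along at the transition state of the 2-furyl member.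

How evenly do the two forming bonds change? The synchronicity at the transition state of the methoxymethyl member, 0.91, is smaller than that at the transition state of the 2-furyl member, 0.99.

Where on the path does each transition state stand? The transition state is central in both members.

Where does the step end? The reaction energy in electronic energy between the separate, relaxed molecules of the two sides at ωB97M-V/def2-TZVP//B3LYP-D3(BJ)/def2-SVP in the gas phase for the methoxymethyl member, -29.4 kcal/mol, is lower than that for the 2-furyl member, -25.7 kcal/mol.

One pair of barriers remains, from the geometry step. The barrier in electronic energy above the separated molecules at B3LYP-D3(BJ)/def2-SVP in the gas phase for the methoxymethyl member, 16.3 kcal/mol, is lower than that for the 2-furyl member, 17.5 kcal/mol.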